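`C[C:5]1=[CH:4][CH2:1][S:6](=O)(=O)[CH2:10][CH:3]=[C:7]1c1cccc(F)c1`

Read the groups off the drawing with me, starting at the sulfur S6, which carries two oxygens and is bonded to the methylene carbons C1 and C10: `C[C:5]1=[CH:4][CH2:1][S:6](=O)(=O)[CH2:10][CH:3]=[C:7]1c1cccc(F)c1>>C/[C:5]([CH:4]=[CH2:1])=[C:7](\c1cccc(F)c1)[CH:3]=[CH2:10].O=[S:6]=O`.

As drawn, from left to right, this step is a cheletropic loss of sulfur dioxide from a 2,7-dihydrothiepine 1,1-dioxide to a hexa-1,3,5-triene whose middle double bond is cis along the chain. In the triene that forms, the chain runs cis through the middle double bond, so the two other groups on that bond, one of them a methyl group, stand cis to each other; whether the bond is labelled E or Z depends only on the priority ranks of its groups.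

What do you have on the left? You have a seven-membered ring. Going round it from the sulfur, you pass C1, C4, C5, C7, C3 and C10. What sits next to the two methylene carbons? C4 stands beside C1 and C3 stands beside C10, and each of these two carbons bears one hydrogen. C5 bears a methyl group and is double-bonded to C4. C7 bears a meta-fluorophenyl group and is double-bonded to C3. A single bond joins C5 and C7.

Which bonds must change? C1-S6 breaks and C10-S6 breaks, and the sulfur leaves with its two oxygens as sulfur dioxide, `O=S=O`. And what happens in the carbon skeleton? C1-C4 rises to a double bond, C3-C10 rises to a double bond, and C5-C7 rises to a double bond. C4-C5 drops to a single bond, and C7-C3 drops to a single bond. On the right stands the open chain `[CH2:1]=[CH:4]/[C:5](C)=[C:7](\[CH:3]=[CH2:10])c1cccc(F)c1`, whose two ends are the methylene carbons C1 and C10.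

Barriers from the reactant at its lowest located minimum, in electronic energy, in the gas phase, on geometries optimised at B3LYP-D3(BJ)/def2-SVP. From B3LYP-D3(BJ)/def2-SVP to ωB97M-V/def2-TZVP this step's barrier goes from 23.1 kcal/mol to 40.0 kcal/mol: by +16.9 kcal/mol. The class's own record, 109 steps computed alike: a median move of +16.9 kcal/mol, eight of ten from +16.1 kcal/mol to +17.3 kcal/mol: this step lies inside that span. The barrier at ωB97M-V/def2-TZVP of a next step computed alike is estimated by its barrier at B3LYP-D3(BJ)/def2-SVP with the class's median added, give or take 0.8 kcal/mol: it held in eight of ten or more of these steps. For this step the sum of 23.1 kcal/mol and the median is 40.0 kcal/mol; the barrier at ωB97M-V/def2-TZVP is 40.0 kcal/mol, 0.0 kcal/mol away, within the allowance; without the median the distance is 16.9 kcal/mol. This step belongs to the 109 steps counted.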